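`[CH2:8]=[NH+:7][CH2-:2].CC(C)[C:3]1=[CH:4]CCC1`

What does swapping the isopropyl group on C3 for a methoxymethyl group do to this ring-forming step?

Let us begin with what the drawing gives us, before any energy. The isopropyl member is drawn as `[CH2:8]=[NH+:7][CH2-:2].CC(C)[C:3]1=[CH:4]CCC1>>CC(C)[C@@:3]12CCC[C@@H:4]1[CH2:2][NH:7][CH2:8]2`. Its ring partner is `CC(C)[C:3]1=[CH:4]CCC1`, and in the methoxymethyl member that partner becomes `COC[C:3]1=[CH:4]CCC1`. The other partner, `[CH2:8]=[NH+:7][CH2-:2]`, is the same in both. Each ring partner is a five-membered carbon ring with a double bond between C3 and C4. The group that varies sits directly on C3, an atom that gains a bond, while C4 carries a hydrogen. Through the isopropyl group, C3 is joined to a carbon bearing two methyl groups; through the methoxymethyl group, it is joined to a methylene carrying the ether oxygen. Two bonds form: C8-C3 and C2-C4. As drawn, C3-C4 drops to a single bond, and C8-N7 drops to a single bond.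

Here is what a forecaster expected from these structures alone. The forecaster reasoned that the branched isopropyl group would put two methyl groups right next to the forming C8-C3 bond. It argued that the methoxymethyl group would keep its extra atoms one bond further out, and that it could rotate away from the incoming partner. The forecaster thought that the isopropyl group would donate into the double bond, whereas the oxygen of the methoxymethyl group would pull density out of it. The forecaster pictured the hydrogen on N7 reaching the ether oxygen, and it thought this contact would stabilize the transition state. The forecaster concluded that the methoxymethyl member would have the lower barrier, and it guessed a size for the gap.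

What follows is electronic energy at ωB97M-V/def2-TZVP on geometries from B3LYP-D3(BJ)/def2-SVP in the gas phase, with each barrier counted from the separated molecules, wherever nothing else is named. The blind forecast that the methoxymethyl member would have the lower barrier holds: the barrier in electronic energy above the separated molecules at ωB97M-V/def2-TZVP//B3LYP-D3(BJ)/def2-SVP in the gas phase for the isopropyl member, 3.9 kcal/mol, is higher than that for the methoxymethyl member, 1.7 kcal/mol. On the size of the difference, the blind forecast of 2.5 kcal/mol for the gap by which the methoxymethyl member would lie below the other, both barriers taken in electronic energy above the separated molecules at ωB97M-V/def2-TZVP//B3LYP-D3(BJ)/def2-SVP in the gas phase, came out 0.3 kcal/mol too large, which counts as a hit. Set from one member to the other, the barrier in electronic energy above the separated molecules at ωB97M-V/def2-TZVP//B3LYP-D3(BJ)/def2-SVP in the gas phase of the isopropyl member lies 2.2 kcal/mol above that of the methoxymethyl member.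

Now let us walk through the transition states, one bond at a time. The group that was changed stands on C3. The bond to ask about next is the one that C3 gains. C8-C3 at the transition state of the isopropyl member, 2.55 Å, is longer than that bond at the transition state of the methoxymethyl member, 2.51 Å. Then go to the other end of the new ring, at C4. C2-C4 at the transition state of the isopropyl member, 2.45 Å, is shorter than that bond at the transition state of the methoxymethyl member, 2.49 Å.

Now stay inside one member at a time, and set its two distances side by side. C8-C3 at the transition state of the isopropyl member, 2.55 Å, is longer than C2-C4, 2.45 Å. Turning to the other member, C8-C3 at the transition state of the methoxymethyl member, 2.51 Å, and C2-C4, 2.49 Å, are about the same. Distances are one way of looking; a second is how much of each bond's change has been made. The bond orders are of Wiberg's kind, in the IAO basis, at B3LYP-D3(BJ)/def2-SVP. C2-C4 and C8-C3 are about equally far along at the transition state of the isopropyl member, and C2-C4 and C8-C3 are about equally far along at the transition state of the methoxymethyl member. The two members are about the same in the share of its change in bond order that C8-C3 has made and the share of its change in bond order that C2-C4 has made, all at the transition state. Looking along the whole path, the transition state is early in both members.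

Now look at where the step ends, with the product ring closed: the reaction energy in electronic energy between the separate, relaxed molecules of the two sides at ωB97M-V/def2-TZVP//B3LYP-D3(BJ)/def2-SVP in the gas phase for the isopropyl member, -71.9 kcal/mol, is higher than that for the methoxymethyl member, -74.2 kcal/mol. You can also set a second pair of barriers beside the first: the barrier in electronic energy above the separated molecules at B3LYP-D3(BJ)/def2-SVP in the gas phase for the isopropyl member, 1.1 kcal/mol, is higher than that for the methoxymethyl member, -1.4 kcal/mol.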